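Look at what is drawn before anything else. The triazine `[cH:6]1[cH:2][n:11][n:8][cH:10][n:3]1` is a six-membered ring of three carbons and three nitrogens. C2 carries one hydrogen and sits between C6 and N11; C10 carries one hydrogen and sits between N3 and N8. The plain partner is `[CH2:7]=[CH2:4]`, with nothing but hydrogens on C4 and C7, and the reaction as drawn is `[cH:6]1[cH:2][n:11][n:8][cH:10][n:3]1.[CH2:7]=[CH2:4]>>[CH:6]1=[N:3][C@@H:10]2[N:8]=[N:11][C@H:2]1[CH2:7][CH2:4]2`. Two bonds form, C2-C7 and C10-C4, and C7-C4 drops to a single bond. N11-N8 rises to a double bond, and so does C6-N3.

The second partner is `CC(C)C[CH:4]=[CH2:7]`, with one hydrogen on C4 swapped for an isobutyl group. The change stands directly on an atom that gains a bond, and C7 at the other end stays a methylene. Nothing else differs between the two reactions.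

From the structures the forecaster reasoned that an alkyl group should make the alkene a better donor and ease the reaction. It reasoned too that the group would polarize the alkene and leave C7 as the richer end. The forecaster thought C7 would pair best with C10, the carbon between two nitrogens. With C7 bound for C2 in the drawn pairing, that electronic help should go largely to the wrong atom. A branched chain on the carbon of a forming bond should also cost more than it returns. The forecaster concluded that these costs would outweigh the help and that the hydrogen member would have the lower barrier; it guessed a figure for the gap as well.

For the energies, barriers are counted from the separated molecules; unless something else is named they are given in electronic energy, in the gas phase, at ωB97M-V/def2-TZVP//B3LYP-D3(BJ)/def2-SVP. The blind forecast that the hydrogen member would have the lower barrier holds: the barrier in electronic energy above the separated molecules at ωB97M-V/def2-TZVP//B3LYP-D3(BJ)/def2-SVP in the gas phase for the hydrogen member, 18.3 kcal/mol, is lower than that for the isobutyl member, 19.4 kcal/mol. On the size of the gap, the blind forecast of 1.5 kcal/mol for the gap by which the hydrogen member would lie below the other, both barriers taken in electronic energy above the separated molecules at ωB97M-V/def2-TZVP//B3LYP-D3(BJ)/def2-SVP in the gas phase, came out 0.4 kcal/mol too large, which counts as a hit. Going from hydrogen to isobutyl on C4, the barrier in electronic energy above the separated molecules at ωB97M-V/def2-TZVP//B3LYP-D3(BJ)/def2-SVP in the gas phase of the isobutyl member lies 1.1 kcal/mol above that of the hydrogen member.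

Now the transition states, one bond at a time. Bond order comes in here as well: by bond order is meant the Wiberg bond order in the IAO basis, at B3LYP-D3(BJ)/def2-SVP. The group stands on C4. The bond to ask about next is C10-C4, with C2-C7 beside it. The hydrogen member shows lengths of 2.16 Å for C2-C7 and 2.13 Å for C10-C4 at the transition state of the hydrogen member. The isobutyl member shows lengths of 2.11 Å for C2-C7 and 2.15 Å for C10-C4 at the transition state of the isobutyl member. Set side by side, the two members are about the same in the C10-C4 distance, the share of its change in bond order that C2-C7 has made and the share of its change in bond order that C10-C4 has made, all at the transition state. The other new bond, C2-C7, is where the two members part: C2-C7 at the transition state of the isobutyl member, 2.11 Å, is shorter than that bond at the transition state of the hydrogen member, 2.16 Å. Within the isobutyl member, C10-C4 at the transition state of the isobutyl member, 2.15 Å, is longer than C2-C7, 2.11 Å. By bond order, C10-C4 and C2-C7 are about equally far along at the transition state of the hydrogen member, and at the transition state of the isobutyl member, C2-C7 and C10-C4 are about equally far along. Along the path, the transition state is central in both members.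

Next comes the end of the step, the bridged product with its two new bonds: the reaction energy in electronic energy between the separate, relaxed molecules of the two sides at ωB97M-V/def2-TZVP//B3LYP-D3(BJ)/def2-SVP in the gas phase for the hydrogen member, -21.1 kcal/mol, is lower than that for the isobutyl member, -19.6 kcal/mol. One last comparison of the barriers: the barrier in electronic energy above the separated molecules at B3LYP-D3(BJ)/def2-SVP in the gas phase for the hydrogen member, 14.9 kcal/mol, and that for the isobutyl member, 15.9 kcal/mol, are about the same.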